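`CC[C:5](/[CH:2]=[N:7]/c1ccccc1F)=[N+:9]=[N-:3]`

Among the bonds to make and rework are N7-N3, C2-C5 and N7-C2, in the reaction `CC[C:5](/[CH:2]=[N:7]/c1ccccc1F)=[N+:9]=[N-:3]>>CC[c:5]1[cH:2][n:7](-c2ccccc2F)[n:3][n:9]1`. As drawn, from left to right, this step is a ring closure of an alpha-diazoimine to a 1,2,3-triazole. The starting molecule is an open chain. C5 carries an ethyl group and the diazo group, with N9 in the middle of that group bearing the formal plus charge and N3 at its end bearing the formal minus charge. C5 is also joined to C2, a carbon with one hydrogen, and C2 is double-bonded to the imine nitrogen N7. On N7 sits a phenyl ring with a fluorine on the ring carbon next to the point of attachment. Read along the chain, the atoms run N3, N9, C5, C2, N7, which puts the two nitrogens N3 and N7 at its two ends. N7-N3 forms and closes the chain. C2-C5 rises to a double bond. N7-C2 drops to a single bond, and so does C5-N9. The product has no formal charges. New in it is a five-membered ring of C5, C2, N7, N3 and N9, in which N7 is bonded to C2, N3 and the fluorophenyl group, and N3 is bonded to N7 and N9. Both barriers start from the minimum at the reactant end of the path; B3LYP-D3(BJ)/def2-SVP is the level of geometries, harmonic frequencies and energies alike; the gas is ideal, 1 atm, 298.15 K; in this class one molecule passes through the saddle point. A Gibbs free energy of activation adds to the electronic barrier the changes in zero-point energy, thermal enthalpy and, times minus the temperature, entropy. This step's correction, -0.3 kcal/mol, is the barrier in free energy, 5.8 kcal/mol, less the electronic barrier, 6.1 kcal/mol. 39 steps of the class are counted: their median correction is +0.8 kcal/mol, and four of five run from +0.2 kcal/mol to +1.1 kcal/mol; this step's correction lies under that range. The electronic barrier of a further step, raised by 0.8 kcal/mol, estimates the barrier in free energy; the margin, 0.6 kcal/mol, was enough for at least four in five counted steps. Applied here the rule yields 6.9 kcal/mol, the calculation 5.8 kcal/mol; that leaves 1.1 kcal/mol, which is outside the margin.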